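`C[C:3](C)=[C:1](C)C[C:9](=O)[OH:5]`

I start with the ring of four reacting atoms at the saddle point: C1, C3, O5 and C9. Now the step as drawn: `C[C:3](C)=[C:1](C)C[C:9](=O)[OH:5]>>C[C:3](C)([OH:5])[C:1]1(C)C[C:9]1=O`. I read the left side. C3 carries two methyl groups and is double-bonded to C1. C1 carries one methyl group and a methylene carbon. That methylene carbon is joined to C9, the carbon of the acid group, and O5 is the hydroxyl oxygen on C9. I read the right side. O5 is now bonded to C3. C1, the methylene carbon and C9 close a ring of three carbons, and C9 keeps its carbonyl oxygen.

I list the changes. C9-C1 forms. C3-O5 forms. C9-O5 breaks. C1-C3 drops to a single bond. All four belong to the same step.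

This saddle point was found at B3LYP-D3(BJ)/def2-SVP in gas phase, and so were the minima on both sides. I hold those geometries fixed. The other three levels, B3LYP/def2-SVP, M06-2X/def2-TZVP and ωB97M-V/def2-TZVP, are single points on them. How far does each of these levels shift the barrier? How high is the barrier at each? What reaction energy does each give?

I fix my convention before I touch an energy: energies are given in electronic energy at B3LYP-D3(BJ)/def2-SVP in the gas phase, unless something else is named, and a barrier is counted from the minimum at the reactant end of the path.

I begin with the shifts, and I take the level whose name stands closest to the geometry's own. Going from B3LYP-D3(BJ)/def2-SVP to B3LYP/def2-SVP//B3LYP-D3(BJ)/def2-SVP, in electronic energy in the gas phase, moves the barrier, counted from the minimum at the reactant end of the path, by 0.8 kcal/mol, which counts as about the same. Next I change both the functional and the basis set. Going from B3LYP-D3(BJ)/def2-SVP to M06-2X/def2-TZVP//B3LYP-D3(BJ)/def2-SVP, in electronic energy in the gas phase, raises the barrier, counted from the minimum at the reactant end of the path, by 1.9 kcal/mol. Then I take one more functional on that same basis set. Going from B3LYP-D3(BJ)/def2-SVP to ωB97M-V/def2-TZVP//B3LYP-D3(BJ)/def2-SVP, in electronic energy in the gas phase, moves the barrier, counted from the minimum at the reactant end of the path, by 0.1 kcal/mol, which counts as about the same.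

Now I turn to the barriers themselves, in the same order of levels. With the saddle point and the minima on both sides kept as optimised at B3LYP-D3(BJ)/def2-SVP, the barrier in electronic energy above the minimum at the reactant end of the path in the gas phase comes to 81.2 kcal/mol at B3LYP-D3(BJ)/def2-SVP, 82.0 kcal/mol at B3LYP/def2-SVP, 83.1 kcal/mol at M06-2X/def2-TZVP and 81.1 kcal/mol at ωB97M-V/def2-TZVP.

That leaves the two ends of the path, and I keep the same order. The calculation gives a reaction energy in electronic energy between the minima at the two ends of the path at B3LYP-D3(BJ)/def2-SVP in the gas phase that comes to 40.5 kcal/mol. Next I write down a reaction energy in electronic energy between the minima at the two ends of the path at B3LYP/def2-SVP//B3LYP-D3(BJ)/def2-SVP in the gas phase that comes to 41.7 kcal/mol. Then comes a reaction energy in electronic energy between the minima at the two ends of the path at M06-2X/def2-TZVP//B3LYP-D3(BJ)/def2-SVP in the gas phase that comes to 36.9 kcal/mol. I close the list with a reaction energy in electronic energy between the minima at the two ends of the path at ωB97M-V/def2-TZVP//B3LYP-D3(BJ)/def2-SVP in the gas phase that comes to 37.6 kcal/mol.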